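`[CH:7]#[N+:1][NH-:5].Fc1ccc([C:4]#[CH:9])cc1`

Five atoms, C7, N1, N5, C4 and C9, make up the ring in which the bonds change at the saddle point of this step: `[CH:7]#[N+:1][NH-:5].Fc1ccc([C:4]#[CH:9])cc1>>Fc1ccc(-[c:4]2[nH:5][n:1][cH:7][cH:9]2)cc1`. As drawn, from left to right, this step is a 1,3-dipolar cycloaddition of a nitrile imine to an alkyne. The nitrile imine `[CH:7]#[N+:1][NH-:5]` is a chain of three heavy atoms. At one end stands C7, a carbon that carries one hydrogen and is joined to N1 by a triple bond. N1, in the middle of the chain, carries no hydrogen and bears the formal positive charge. At the other end stands N5, which carries one hydrogen and bears the formal negative charge; N1-N5 is drawn as a single bond. Beyond these two hydrogens, the chain has no substituent. The alkyne `[CH:9]#[C:4]c1ccc(F)cc1` brings two reacting carbons, joined by the triple bond C9-C4. C9 is the terminal carbon and carries one hydrogen. C4 carries a benzene ring, and that ring bears a fluorine atom para to C4. Two bonds form, each joining one end of the chain to one carbon of the alkyne. C7-C9 is a new bond between the two carbons that carry hydrogen, and N5-C4 is a new bond between the nitrogen that carries hydrogen and the carbon that carries the aryl group. C7-N1 and C9-C4, each drawn as a triple bond in its reactant, remain as bonds of the new ring, and so does N1-N5. No hydrogen moves from one atom to another. The product is a neutral pyrazole, a new five-membered ring with two adjacent nitrogens: C4 bears the fluorophenyl group, N5 bears a hydrogen, and N1 bears none. B3LYP-D3(BJ)/def2-SVP for energies, geometries and harmonic frequencies alike, ideal gases at 298.15 K and 1 atm each; in this class two molecules meet at the saddle point, and barriers count from the separated molecules. The Gibbs free energy of activation is the electronic barrier plus the changes in zero-point energy and thermal enthalpy, plus the entropy term, which is minus the temperature times the change in entropy. The barrier goes from 5.6 kcal/mol in electronic energy to 17.0 kcal/mol in free energy: by +11.4 kcal/mol. The entropy term alone comes to +10.9 kcal/mol: at the saddle point two molecules move as one unit, and free motion has turned into vibration. Over 108 counted reactions of the class: a median of +12.3 kcal/mol, +11.3 kcal/mol to +13.9 kcal/mol for four in five; here it lies inside that range. A margin of 1.6 kcal/mol around the electronic barrier plus 12.3 kcal/mol took in at least four in five of these reactions: keep it for a further reaction. This reaction's own sum, 17.9 kcal/mol, misses the computed 17.0 kcal/mol by 0.9 kcal/mol: inside the margin.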